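`C1CC12[CH2:5][N:8]1[CH2:4][C@H:9]21`

A spiro carbon carrying a cyclopropane ring stands next to the reacting atoms C5 and C9 in the step `C1CC12[CH2:5][N:8]1[CH2:4][C@H:9]21>>C1CC12[CH2:5][C@@H:9]2[N:8]=[CH2:4]`. Sorted by what happens to the bonds, this step stands with steps that start from one molecule, from two public data sets, recomputed at one level, in which likewise a carbon-carbon bond forms, a carbon-carbon bond breaks, a carbon-nitrogen bond breaks and a carbon-nitrogen single bond becomes a double bond. Membership goes by the changing bonds and by which of them share an atom, not by what else the molecule bears; the largest member has 10 non-hydrogen atoms. The reactant is a fused bicyclic amine with a spiro centre. N8 and C9 are bonded to each other and belong to two rings: a three-membered ring of N8, C4 and C9, and a four-membered ring of N8, C5, the spiro carbon and C9. N8 is a tertiary amine nitrogen bearing C4, C5 and C9. C4 and C5 are methylene carbons, and C5 is bonded to the spiro carbon. C9 is a methine carbon and a stereocentre, also bonded to the spiro carbon. Two further methylene carbons complete the cyclopropane ring at the spiro centre. Between the two structures, C9-C5 forms, C4-C9 breaks, N8-C5 breaks and C4-N8 rises to a double bond. At the saddle point the reacting atoms C4, N8, C9 and C5 form a ring of four atoms. The product has a new cyclopropane ring of C5, C9 and the spiro carbon, giving a spiropentane skeleton. C9 now bears an imine nitrogen, N8, and C4 is the methylene end of the new double bond. Measured from the minimum at the reactant end of the path, the two barriers share one level, B3LYP-D3(BJ)/def2-SVP in the gas phase, which also gave geometries and harmonic frequencies; in this class one molecule passes through the saddle point. Zero-point energy is what a molecule's vibrations keep at absolute zero; a barrier takes in its change from starting point to saddle point. In electronic energy the barrier is 71.9 kcal/mol, with zero-point energy 68.7 kcal/mol: this step's correction comes to -3.2 kcal/mol. 151 steps of the class are counted: their median correction is -3.2 kcal/mol, and four of five run from -4.2 kcal/mol to -2.4 kcal/mol; this step's correction lies inside that range. On a further step of the class take 3.2 kcal/mol off the electronic barrier and keep a margin of 1.0 kcal/mol: that held in at least four of five counted steps. For this step the median correction gives 68.7 kcal/mol, the computed barrier 68.7 kcal/mol: a gap of 0.0 kcal/mol, inside the margin.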